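`CCCc1cccc[c:6]1-[c:4]1[n:2][o:7][c:5](=O)[o:8]1`

Start with what sits around the reacting atoms: a benzene ring carries a propyl group on the carbon next to C6, and C6 itself holds a heterocycle through C4, in the reaction as drawn: `CCCc1cccc[c:6]1-[c:4]1[n:2][o:7][c:5](=O)[o:8]1>>CCCc1cccc[c:6]1[N:2]=[C:4]=[O:8].O=[C:5]=[O:7]`.

As drawn, from left to right, this step is a loss of carbon dioxide from a dioxazolone to an isocyanate (the Lossen type).

What do you have in the reactant? The heterocycle has five members, C4, N2, O7, C5 and O8: one nitrogen, two oxygens and two carbons. C4 bears the aryl group and is bonded to N2 and O8. N2 bears no hydrogen and no carbon substituent, and its other ring neighbour is O7. C5 is a carbonyl carbon: it bears an exocyclic oxygen and is bonded to both ring oxygens, O7 and O8. The propyl group stands beside C6 and holds none of the atoms that carry labels.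

Which bonds have to change? Go through them one at a time. Inside the heterocycle, N2-O7 breaks and C5-O8 breaks, and these two breaks divide the ring into two fragments. Outside the ring, C6-C4 breaks. One new bond forms, C6-N2, between the aryl carbon and the ring nitrogen. Two more bonds keep their atoms and change in order: C4-O8 rises to a double bond, and O7-C5 rises to a double bond.

And what is new on the product side? You now have two molecules from one. C6 bears nitrogen in place of carbon, and C4 bears only N2 and O8 as the carbon of the isocyanate group. C5 bears only O7 and its former carbonyl oxygen, and that is the carbon dioxide.

B3LYP-D3(BJ)/def2-SVP for energies, geometries and harmonic frequencies alike, an ideal gas at 298.15 K and 1 atm; in this class one molecule passes through the saddle point, and barriers count from the reactant at its lowest located minimum.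

A Gibbs free energy of activation adds to the electronic barrier the changes in zero-point energy, thermal enthalpy and, times minus the temperature, entropy.

39.0 kcal/mol in electronic energy, 34.9 kcal/mol in free energy: a correction of -4.1 kcal/mol.

One molecule keeps its translation and nearly all its rotation: the entropy term alone comes to -1.6 kcal/mol.

233 reactions of the class are counted: their median correction is -4.2 kcal/mol, and four of five run from -4.8 kcal/mol to -3.7 kcal/mol; here it lies inside that range.

A margin of 0.6 kcal/mol around the electronic barrier less 4.2 kcal/mol took in at least four in five of these reactions: keep it for a further reaction.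

39.0 kcal/mol less 4.2 kcal/mol leaves 34.8 kcal/mol; computed: 34.9 kcal/mol; the gap, 0.1 kcal/mol, lies inside the margin.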